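For the step `COC(=O)C[N+:3](=[CH2:6])[O-:4].CC[C:2](C)=[CH2:7]>>CC[C@:2]1(C)[O:4][N:3](CC(=O)OC)[CH2:6][CH2:7]1`, how high is the barrier, how long are the two new bonds at the transition state, and what kind of transition state is it?

The forecaster judged the dipole to be essentially unactivated, since an ester one carbon removed from N3 should exert only a mild inductive effect. The forecaster thought the alkene unactivated as well, and it reasoned that the barrier should be that of an unactivated pair. The forecaster reasoned that C6-C7 should be the more advanced bond because it would join the two most orbital-matched ends. It thought that O4-C2 should stay noticeably longer because the methyl and ethyl groups on C2 would stand in its way and because it mistook the oxygen end, which is the harder end of a nitrone, for the softer partner. The forecaster judged that both bonds should still be long at the saddle point, so it concluded that the transition state would be early.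

The step drawn here, read from left to right, is a 1,3-dipolar cycloaddition of a nitrone to an alkene. Partner A is `[CH2:6]=[N+:3]([O-:4])CC(=O)OC`, which bears N3, O4 and C6, and partner B is `[CH2:7]=[C:2](C)CC`, which bears C2 and C7. Two bonds form, C6-C7 and O4-C2, and they close a ring of five atoms: C2, O4, N3, C6 and C7. C6-N3 drops to a single bond, and C7-C2 drops to a single bond as well.

What follows is electronic energy at ωB97M-V/def2-TZVP on geometries from B3LYP-D3(BJ)/def2-SVP in the gas phase, with each barrier counted from the separated molecules, wherever nothing else is named. In the frontier orbitals of the two partners, the gap from the HOMO of partner A to the LUMO of partner B at B3LYP-D3(BJ)/def2-SVP, 6.8 eV, is larger than the gap from the HOMO of partner B to the LUMO of partner A at B3LYP-D3(BJ)/def2-SVP, 5.8 eV. The next question is what the saddle point costs each partner. The 13.8 kcal/mol of electronic energy to distort partner A, the 8.2 kcal/mol of electronic energy to distort partner B and the electronic interaction energy of -16.9 kcal/mol between them add up to the barrier of 5.1 kcal/mol in electronic energy above the separated molecules at B3LYP-D3(BJ)/def2-SVP in the gas phase. For the height of the barrier, the calculation gives a barrier of 11.8 kcal/mol at ωB97M-V/def2-TZVP//B3LYP-D3(BJ)/def2-SVP in the gas phase, in electronic energy, above the separated molecules. The blind forecast of 13.5 kcal/mol for the barrier in electronic energy above the separated molecules at ωB97M-V/def2-TZVP//B3LYP-D3(BJ)/def2-SVP in the gas phase proved 1.7 kcal/mol too high, which counts as a hit. For the step as a whole, the calculation has a reaction energy of -39.4 kcal/mol at ωB97M-V/def2-TZVP//B3LYP-D3(BJ)/def2-SVP in the gas phase, in electronic energy, between the separate, relaxed molecules of the two sides.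

Now the path and the geometry of the saddle point. Between the separated partners and the ring, the path runs in one stage. The optimised structure has a C6-C7 distance of 2.17 Å at the transition state. The forecast of 2.15 Å for C6-C7 proved 0.02 Å too short, which counts as a hit. The second new bond comes with an O4-C2 distance of 2.22 Å. The forecast of 2.35 Å for O4-C2 proved 0.13 Å too long, which counts as a hit. For comparison, the finished ring has a C6-C7 distance of 1.53 Å at the product end of the path and an O4-C2 distance of 1.46 Å.

What remains is the electronic state of the bonds at the saddle point. Charges are IAO charges and bond orders are Wiberg bond orders in the IAO basis, at B3LYP-D3(BJ)/def2-SVP. Between the two new bonds, the bond order of C6-C7 at the transition state, 0.39, is larger than that of O4-C2, 0.27. Among the bonds already present, the calculation has a C6-N3 bond order of 1.37 at the transition state, a C7-C2 bond order of 1.52 and an N3-O4 bond order of 1.21. Charge moves between the molecules too: partner B has given up 0.05 e of charge at the transition state, while partner A has taken up 0.05 e of charge at the transition state. Measured against the product, C6-C7 has covered 39% of the way to its product bond order at the transition state, and O4-C2 has covered 30% of the way to its product bond order. The two forming bonds have made 34% of their change in bond order on average. The blind forecast that the transition state would be early holds: the saddle point is early.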